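Note to self on this case. What the forecaster could see: the structures, the bonds that change, the level and the medium. What it could not see: any number from the calculation.

The reaction as drawn: `c1coc(-[c:3]2[c:5]([O:13][CH2:9][CH:12]=[CH2:6])[cH:8][cH:4][cH:10][cH:11]2)c1>>c1coc([C@@:3]2([CH2:6][CH:12]=[CH2:9])[C:5](=[O:13])[CH:8]=[CH:4][CH:10]=[CH:11]2)c1`.

As drawn, from left to right, this step is a Claisen-type [3,3]-sigmatropic rearrangement of an allyl vinyl or allyl aryl ether, sulfide or amine.

Reading the drawing: O13 links C9 of the allyl chain to ring carbon C5, and the neighbouring ring carbon C3 carries the furan ring. C6 is the far end of the allyl double bond. C3-C6 forms and O13-C9 breaks, so the chain ends up on C3, joined by its other end. C5-O13 rises to a double bond, C9-C12 rises to a double bond, and C12-C6 drops to a single bond. In the old benzene ring, C8-C4 and C10-C11 rise to double bonds, while C3-C5, C5-C8, C4-C10 and C11-C3 drop to single bonds. C3 now holds both the furan ring and the allyl chain, and the benzene ring has become a ring ketone.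

Now the forecast. The forecaster reasoned that losing the benzene ring on the way to the product would push the barrier up. It reasoned that a boat path should cost extra over a chair path through eclipsing along the bonds that form and break. The furyl group on C3 was expected to add a little more, since the new bond would form at a substituted centre; the forecaster mistakenly thought that conjugation of the furan with the new ketone might offset part of that, but in the product the saturated C3 lies between them and rules out such conjugation. For the geometry, the forecaster expected the two bonds to be out of step, with O13-C9 further along in breaking and C3-C6 still long. It also expected a boat to be looser than a chair. The forecaster reasoned that the cost of giving up the ring should shift the transition state toward the product, and it thought the forming bond would still be incomplete. It concluded that the transition state would be central.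

Now to the calculation. Here the level is ωB97M-V/def2-TZVP//B3LYP-D3(BJ)/def2-SVP in the gas phase, energies are told in electronic energy with zero-point energy and a barrier is measured from the reactant at its lowest located minimum, save where something else is named. This step's numbers are for its boat transition state.

For the climb to the saddle point, the calculation gives a 41.0 kcal/mol barrier at ωB97M-V/def2-TZVP//B3LYP-D3(BJ)/def2-SVP in the gas phase, in electronic energy with zero-point energy, above the reactant at its lowest located minimum. The blind forecast of 35.0 kcal/mol for the barrier in electronic energy with zero-point energy above the reactant at its lowest located minimum at ωB97M-V/def2-TZVP//B3LYP-D3(BJ)/def2-SVP in the gas phase proved 6.0 kcal/mol too low.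

The step as a whole comes to a reaction energy of 12.1 kcal/mol at ωB97M-V/def2-TZVP//B3LYP-D3(BJ)/def2-SVP in the gas phase, in electronic energy with zero-point energy, between the reactant and the product, each at its lowest located minimum.

Next, the geometry. The new bond ends up as C3-C6 measuring 1.59 Å at the product end of the path, and the optimised saddle point has C3-C6 measuring 2.37 Å at the transition state. The forecast of 2.25 Å for C3-C6 proved 0.12 Å too short, which counts as a hit.

On the breaking side, the path starts from O13-C9 measuring 1.44 Å at the reactant end of the path, and the saddle point has O13-C9 measuring 2.50 Å at the transition state. The forecast of 2.05 Å for O13-C9 proved 0.45 Å too short.

Now the electrons. Charges are IAO charges and bond orders are Wiberg bond orders in the IAO basis, at B3LYP-D3(BJ)/def2-SVP.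

The two drawn bonds appear as C3-C6 with a bond order of 0.28 at the transition state and O13-C9 with a bond order of 0.14. Around the reacting ring the picture continues with C5-O13 with a bond order of 1.54, C9-C12 with a bond order of 1.60 and C12-C6 with a bond order of 1.40. The old benzene ring has C3-C5 with a bond order of 1.10, C11-C3 with a bond order of 1.23 and C5-C8 with a bond order of 1.16. Two more of its bonds on the list are C8-C4 with a bond order of 1.61 and C10-C11 with a bond order of 1.59.

The two ends of the breaking bond start with O13 with a charge of -0.37 e at the reactant end of the path and C9 with a charge of -0.04 e. The same two atoms then carry O13 with a charge of -0.48 e at the transition state and C9 with a charge of -0.19 e. The ends of the new bond start with C3 with a charge of -0.04 e at the reactant end of the path and C6 with a charge of -0.28 e. These two atoms then carry C3 with a charge of -0.03 e at the transition state and C6 with a charge of -0.20 e.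

Last question: how far along the path is the saddle point? Along the path C3-C6 lags behind O13-C9, and the path has a single stage. C3-C6 has covered 31% of the way to its product bond order at the transition state, and O13-C9 has covered 85% of the way to its product bond order. On average the two forming and breaking bonds stand at 58% of their change in bond order. The blind forecast that the transition state would be central holds: the transition state is central.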